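`O=[C:5]1[CH2:1][CH:4]=[C:6](F)[C@@H:8](c2ccccc2)[O:7]1`

Look at the six-membered lactone first. A phenyl group sits on C8, the carbon that carries the ring oxygen O7, and a fluorine sits on the neighbouring C6. C5 is the carbonyl carbon, joined to O7 and to the methylene carbon C1, and C4 is double-bonded to C6. The reaction as drawn is `O=[C:5]1[CH2:1][CH:4]=[C:6](F)[C@@H:8](c2ccccc2)[O:7]1>>O=[C:5]=[O:7].F/[C:6]([CH:4]=[CH2:1])=[CH:8]/c1ccccc1`.

The step drawn here, read from left to right, is a retro-hetero-Diels-Alder loss of carbon dioxide from a 3,6-dihydro-2-pyranone to a diene.

C1-C5 and C8-O7 break. C1-C4 and C6-C8 each rise to a double bond, O7-C5 rises to a double bond as well, and C4-C6 drops to a single bond.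

The forecaster reasoned that such a loss of carbon dioxide would be a hard step. The phenyl group on C8 should ease that step somewhat through benzylic stabilisation. The new carbon-oxygen double bond and the two new carbon-carbon double bonds should make up for the two lost single bonds. The forecaster expected the fragmentation to run downhill on electronic energy alone.

For the energies that come now, the level is ωB97M-V/def2-TZVP//B3LYP-D3(BJ)/def2-SVP in the gas phase and the energies are given in electronic energy, unless something else is named; a barrier is counted from the reactant at its lowest located minimum. The calculation finds a barrier in electronic energy above the reactant at its lowest located minimum at ωB97M-V/def2-TZVP//B3LYP-D3(BJ)/def2-SVP in the gas phase that comes to 47.8 kcal/mol. The blind forecast of 38.0 kcal/mol for the barrier in electronic energy above the reactant at its lowest located minimum at ωB97M-V/def2-TZVP//B3LYP-D3(BJ)/def2-SVP in the gas phase came out 9.8 kcal/mol too low.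

Starting from that bare electronic energy, zero-point energy comes in first, and the step then has a barrier in electronic energy with zero-point energy above the reactant at its lowest located minimum at ωB97M-V/def2-TZVP//B3LYP-D3(BJ)/def2-SVP in the gas phase that comes to 45.0 kcal/mol. The enthalpy of activation is the enthalpy of the saddle point minus that of the reactant, the heat taken up at constant pressure to reach it. Counted this way, the step shows a barrier in enthalpy above the reactant at its lowest located minimum at ωB97M-V/def2-TZVP//B3LYP-D3(BJ)/def2-SVP in the gas phase that comes to 45.3 kcal/mol. Free energy comes next, with a barrier in free energy (harmonic, 1 atm) above the reactant at its lowest located minimum at ωB97M-V/def2-TZVP//B3LYP-D3(BJ)/def2-SVP in the gas phase that comes to 45.4 kcal/mol. A separate treatment of the low modes gives a barrier in free energy (low modes after Grimme, 1 atm) above the reactant at its lowest located minimum at ωB97M-V/def2-TZVP//B3LYP-D3(BJ)/def2-SVP in the gas phase that comes to 44.9 kcal/mol. Changing the standard state gives a barrier in free energy (harmonic, 1 M) above the reactant at its lowest located minimum at ωB97M-V/def2-TZVP//B3LYP-D3(BJ)/def2-SVP in the gas phase that comes to 45.4 kcal/mol and a barrier in free energy (low modes after Grimme, 1 M) above the reactant at its lowest located minimum at ωB97M-V/def2-TZVP//B3LYP-D3(BJ)/def2-SVP in the gas phase that comes to 44.9 kcal/mol.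

So far the count has started from the reactant at its lowest located minimum. The minimum at the reactant end of the path is a starting point of its own, and from it the calculation shows a barrier in electronic energy above the minimum at the reactant end of the path at ωB97M-V/def2-TZVP//B3LYP-D3(BJ)/def2-SVP in the gas phase that comes to 47.8 kcal/mol.

Now for where the step leads. The path has a reaction energy in electronic energy between the minima at the two ends of the path at ωB97M-V/def2-TZVP//B3LYP-D3(BJ)/def2-SVP in the gas phase that comes to -0.8 kcal/mol. The geometry method shows a reaction energy in electronic energy between the minima at the two ends of the path at B3LYP-D3(BJ)/def2-SVP in the gas phase that comes to -2.7 kcal/mol. The two sides have a reaction energy in electronic energy between the separate, relaxed molecules of the two sides at ωB97M-V/def2-TZVP//B3LYP-D3(BJ)/def2-SVP in the gas phase that comes to -1.0 kcal/mol. The blind forecast of -10.0 kcal/mol for the reaction energy in electronic energy between the separate, relaxed molecules of the two sides at ωB97M-V/def2-TZVP//B3LYP-D3(BJ)/def2-SVP in the gas phase came out 9.0 kcal/mol too low.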